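`C/[CH:7]=[CH:6]\N.N=[C:9]=[O:2]`

Which partners supply C6-C9 and C7-O2, the two bonds to be made, and C6-C7 and C9-O2, the two double bonds to be given up, in `C/[CH:7]=[CH:6]\N.N=[C:9]=[O:2]>>[H]/N=[C:9]1/[O:2][CH:7](C)[CH:6]1N`?

A carbon-carbon bond forms, a carbon-oxygen bond forms, a carbon-carbon double bond becomes a single bond and a carbon-oxygen double bond becomes a single bond: this step and the other members of its class, steps that start from two molecules, taken from a public data set and computed anew, share this pattern of bonds. For the class it counts which bonds change and which of them share an atom, nothing else in the molecules; no member has more than 10 non-hydrogen atoms.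

One molecule, `C/[CH:7]=[CH:6]\N`, is an enamine. Its C6 and C7 are joined by a double bond; C6 carries the amino group and one hydrogen, C7 carries the methyl group and one hydrogen, and the amino and methyl groups are drawn cis across that double bond. The other molecule, `N=[C:9]=[O:2]`, is isocyanic acid. Its central carbon, C9, has a double bond to a nitrogen that bears one hydrogen and a double bond to O2. The enamine supplies C6 and C7, and the acid supplies C9 and O2. C6-C9 forms between the amino-bearing carbon and the central carbon of the acid. C7-O2 forms between the methyl-bearing carbon and the oxygen. C6-C7 drops to a single bond, and C9-O2 drops to a single bond. The product, `[H]/N=[C:9]1/[O:2][CH:7](C)[CH:6]1N`, is an oxetane with a new four-membered ring, in which C9 now bears an exocyclic imine group and O2 links C9 to C7.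

The two barriers are taken from the separated molecules; one level serves throughout, B3LYP-D3(BJ)/def2-SVP in the gas phase, for geometries and harmonic frequencies too; in this class two molecules meet at the saddle point. The zero-point energy is the vibrational energy left at absolute zero; the saddle point's share less the starting point's is added to the electronic barrier. The electronic barrier of this step, 52.1 kcal/mol, becomes 53.2 kcal/mol with zero-point energy: the correction amounts to +1.1 kcal/mol. Four in five of 181 counted steps of the class show a correction from +0.1 kcal/mol to +2.0 kcal/mol, median +1.0 kcal/mol; this step's correction lies inside that range. For a further step of the class: its electronic barrier plus 1.0 kcal/mol, margin 1.0 kcal/mol: enough in at least four of five counted steps. This step's own sum, 53.1 kcal/mol, misses the computed 53.2 kcal/mol by 0.1 kcal/mol: inside the margin.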